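How high is the barrier of the step `CO[B:6](OC)[CH2:3][CH:8]=[CH2:7].CC[CH:1]=[O:2]>>CC[C@H:1]([CH2:7][CH:8]=[CH2:3])[O:2][B:6](OC)OC`, and which bonds does it change?

C7-C1 and B6-O2 have to form, and C3-B6 has to break. As drawn, from left to right, this step is an allylboration of an aldehyde. Let us take the two molecules in turn. In the boron compound, B6 carries two methoxy groups and an allyl chain, bound through its methylene carbon C3. C3 is joined to C8, and C8 is double-bonded to the terminal methylene carbon C7. The aldehyde is propanal: its carbonyl carbon C1 bears a hydrogen and an ethyl group and is double-bonded to O2. Three further bonds change as drawn: C7-C8 drops to a single bond, C8-C3 rises to a double bond, and O2-C1 drops to a single bond. At the saddle point, the reacting atoms C1, O2, B6, C3, C8 and C7 form a ring of six atoms in a boat shape. In the product, C1 is a stereocentre bearing a hydrogen, the ethyl group, O2 and the new allyl chain through C7, and C3 is now the terminal methylene carbon. B6 now bears three oxygens and no carbon.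

One level throughout, B3LYP-D3(BJ)/def2-SVP, geometries and harmonic frequencies included; 298.15 K, ideal gases at 1 atm each; in this class two molecules meet at the saddle point; each barrier is taken from the separated molecules. Three terms lead from the electronic barrier to the free energy of activation: zero-point energy, thermal enthalpy, and minus the temperature times the entropy, each as a change. This step's barrier is 7.0 kcal/mol in electronic energy and 24.1 kcal/mol in free energy: a correction of +17.1 kcal/mol. The entropy term alone comes to +16.5 kcal/mol: at the saddle point two molecules move as one unit, and free motion has turned into vibration. In the 56 steps counted for this class the median correction is +17.2 kcal/mol, four in five from +16.3 kcal/mol to +18.2 kcal/mol; this step's correction lies inside that range. To estimate a further step of this class, add 17.2 kcal/mol to its electronic barrier and expect to be within 1.0 kcal/mol, as for at least four in five counted steps. The rule's answer for this step is 24.2 kcal/mol, the calculated barrier 24.1 kcal/mol; they part by 0.1 kcal/mol: inside the margin.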